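`C[CH2:8][c:3]1nn[nH:2][cH:1]1>>C[CH2:8][C@@H:1]1[C:3]#[N+][N-][NH:2]1`

Among the ring atoms of the triazole, is it the carbon that bears the ethyl group whose charge changes most toward negative on the way to the transition state?

As drawn, the reactant `C[CH2:8][c:3]1nn[nH:2][cH:1]1` is a five-membered ring of three nitrogens and two carbons with an ethyl group on one carbon. In the product `C[CH2:8][C@@H:1]1[C:3]#[N+][N-][NH:2]1` the ethyl group stands on the neighbouring ring carbon. C8-C1 forms and C8-C3 breaks.

Atom by atom, the IAO charge, at B3LYP-D3(BJ)/def2-SVP, in e at the reactant end of the path, then at the transition state, then at the product end: C8 -0.24, -0.18, -0.22; C3 0.05, -0.21, -0.16; C1 -0.13, -0.03, -0.07; N2 -0.11, -0.18, -0.12.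

C3 is the ring carbon that holds the methylene end of the ethyl group in the reactant, with a ring nitrogen on one side and the ring carbon C1 on the other. In the calculation, the largest shift toward negative charge among the labelled atoms on the way to the transition state is C3's: 0.26 e.

The Wiberg bond orders (IAO basis, at B3LYP-D3(BJ)/def2-SVP) of the bonds that change, again at the reactant end of the path, the transition state and the product end: C8-C1 0.00, 0.56, 0.97; C8-C3 1.02, 0.40, 0.02; C3-C1 1.50, 1.20, 1.06; C1-N2 1.26, 1.13, 0.93; the bond from C3 to its unlabelled ring nitrogen also changes, from aromatic to triple as drawn.

C8 is the methylene carbon of the ethyl group, bonded to C3 in the reactant and to C1 in the product. For this migrating carbon, the bonds that form or break have come about equally far at the transition state: between 57% and 63% of their change in bond order.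

The synchronicity at the transition state is 0.95: it is counted only over the bonds that form or break (C8-C1 and C8-C3), not over those that only change their order, and 1 would mean that all of them have gone through the same share of their change in bond order.

The Wiberg orders of an atom's own changing bonds to labelled atoms, summed at the reactant end of the path, then at the transition state, then at the product end: C3 (C8-C3 and C3-C1): 2.52, 1.60, 1.08, with a value at the transition state that is neither its lowest nor its highest by as much as 0.10.

For the passage of the ethyl group from one ring carbon to its neighbour, the computed path has a barrier of 96.0 kcal/mol in electronic energy above the minimum at the reactant end of the path at ωB97M-V/def2-TZVP//B3LYP-D3(BJ)/def2-SVP in the gas phase.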